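How close does a forecast made from the structures alone come to the barrier and to the transition state of this step?

The forecaster could see the structures, the bonds that change, the level, the medium and the question asked, and it could see no number of the calculation. The step it looked at is `C=C[N:1]=[N+:3]=[N-:5].C[C:8](C1CC1)=[CH2:6]>>C=C[N:1]1[N:3]=[N:5][C@@:8](C)(C2CC2)[CH2:6]1`. As drawn, from left to right, this step is a 1,3-dipolar cycloaddition of an azide to an alkene. Partner A is `C=C[N:1]=[N+:3]=[N-:5]`, which bears N1, N3 and N5, and partner B is `[CH2:6]=[C:8](C)C1CC1`, which bears C6 and C8.

Read the drawing atom by atom. N1 carries the vinyl group, C6 is the methylene end of the alkene, and C8 carries the methyl group and the cyclopropyl ring. Two bonds form, N1-C6 and N5-C8. C6-C8 and N1-N3 each drop to a single bond. The product holds a five-membered ring of N1, N3, N5, C8 and C6.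

Starting from these structures, the forecaster reasoned that the methyl and cyclopropyl groups on C8 would keep N5-C8 longer and less formed at the transition state. It expected N1-C6 to be the shorter, more advanced bond at the unsubstituted C6. The forecaster pictured an asynchronous transition state. The forecaster reasoned that the vinyl group on N1 would conjugate with the azide and raise the barrier somewhat. The forecaster judged that the substituted alkene and the conjugated azide would together fix the height of the barrier. The forecaster concluded that both forming bonds would be stretched compared with the product, and it reasoned that an exothermic step should have an early transition state.

Now to the calculation, which locates a saddle point with a single imaginary frequency of 356i cm-1. The structure there has N1-C6 at 2.16 Å at the transition state. The forecast of 2.12 Å for N1-C6 was 0.04 Å too short, which counts as a hit. The bond to C8 stands at N5-C8 at 2.15 Å. The forecast of 2.42 Å for N5-C8 was 0.27 Å too long. The finished ring has N1-C6 at 1.46 Å at the product end of the path and N5-C8 at 1.50 Å.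

Next comes the height of the climb. The level is PBE0-D3(BJ)/def2-TZVP//B3LYP-D3(BJ)/def2-SVP in the gas phase, the energies are given in electronic energy and a barrier is counted from the complex of the two partners, unless something else is named. The energy of the saddle point splits into distortion and interaction: the 22.3 kcal/mol of electronic energy to distort partner A, the 7.7 kcal/mol of electronic energy to distort partner B and the electronic interaction energy of -15.0 kcal/mol between them add up to the barrier of 15.0 kcal/mol in electronic energy above the separated molecules at B3LYP-D3(BJ)/def2-SVP in the gas phase. For the step itself the calculation arrives at a barrier that comes to 21.7 kcal/mol in electronic energy above the complex of the two partners at PBE0-D3(BJ)/def2-TZVP//B3LYP-D3(BJ)/def2-SVP in the gas phase. The blind forecast of 23.0 kcal/mol for the barrier in electronic energy above the complex of the two partners at PBE0-D3(BJ)/def2-TZVP//B3LYP-D3(BJ)/def2-SVP in the gas phase was 1.3 kcal/mol too high, which counts as a hit.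

The step as a whole comes out with a reaction energy that comes to -26.7 kcal/mol in electronic energy between the minima at the two ends of the path at PBE0-D3(BJ)/def2-TZVP//B3LYP-D3(BJ)/def2-SVP in the gas phase. The orbitals of the two partners deserve a look as well: the gap from the HOMO of partner A to the LUMO of partner B at B3LYP-D3(BJ)/def2-SVP, 7.1 eV, is larger than the gap from the HOMO of partner B to the LUMO of partner A at B3LYP-D3(BJ)/def2-SVP, 5.5 eV.

One question remains, the look of the transition state. By bond order is meant the Wiberg bond order in the IAO basis, by charge the IAO charge, at B3LYP-D3(BJ)/def2-SVP. Charge passes between the partners on the way up: partner B has given up 0.10 e of charge at the transition state, and partner A has taken up 0.10 e of charge at the transition state. The forming bonds show an N1-C6 bond order of 0.32 at the transition state and an N5-C8 bond order of 0.33. The old bonds of the two partners stand at an N1-N3 bond order of 1.38, a C6-C8 bond order of 1.51 and an N3-N5 bond order of 2.10. Set against the two ends of the path, N1-C6 has made 33% of its change in bond order, and N5-C8 has made 35% of its change in bond order. The forecast of an asynchronous transition state with N1-C6 ahead does not hold: the two bonds are about equally advanced. The two forming bonds have made 34% of their change in bond order on average. The blind forecast that the transition state would be early holds: this is an early transition state.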